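`C[c:8]1o[cH:5][c:4](N)[cH:7]1`

The methyl group stands on C8 and the amino group on C4, while C5 and C7 each carry one hydrogen, as the labelled reaction draws them: `C[c:8]1o[cH:5][c:4](N)[cH:7]1>>C[C@:8]12O[C@H:5]1[C:4](N)=[CH:7]2`. The class of this step gathers steps that start from one molecule, drawn from a public data set and recomputed at one level, in each of which, as here, a carbon-carbon bond forms, an aromatic carbon-carbon bond becomes a double bond, two aromatic carbon-carbon bonds become single bonds and two aromatic carbon-oxygen bonds become single bonds. In the steps of one class the same bonds change and the same ones share an atom; the members have at most 10 non-hydrogen atoms.

What is the starting molecule? It is a furan, a five-membered aromatic ring of one oxygen and four carbons. The oxygen is bonded to C8 and to C5, and C7 and C4 complete the ring between those two carbons.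

Which bonds change? C8 and C5 share no bond in the furan, and C8-C5 forms across the ring. C8-C7 drops to a single bond, C4-C5 drops to a single bond, and C4-C7 rises to a double bond.

What is new in the product? The molecule `C[C@@:8]12[CH:7]=[C:4](N)[C@@H:5]1O2` holds two fused rings, a three-membered ring containing the oxygen and a four-membered carbon ring, and they share the new bond. C8 bears the methyl group and C5 its hydrogen at the two ends of that shared bond. The amino group on C4 and the hydrogen on C7 now stand on the two carbons of the double bond.

The two barriers told here count from the minimum at the reactant end of the path; in this class one molecule passes through the saddle point; all at B3LYP-D3(BJ)/def2-SVP in the gas phase, the geometries and harmonic frequencies too. A barrier with zero-point energy is the electronic barrier plus the change in the energy that vibrations retain at absolute zero. For this step the calculation gives 92.5 kcal/mol in electronic energy and 89.3 kcal/mol with zero-point energy: its correction is -3.2 kcal/mol. The class is counted over 57 steps: their median correction is -2.8 kcal/mol, and four in five of them fall between -3.2 kcal/mol and -2.1 kcal/mol; the step told here lies at the lower end of that range. For a further step of the class: its electronic barrier less 2.8 kcal/mol, margin 0.7 kcal/mol: enough in at least four of five counted steps. Tried on this step: 92.5 kcal/mol with 2.8 kcal/mol taken off comes to 89.7 kcal/mol; the calculation gives 89.3 kcal/mol: 0.4 kcal/mol off, inside the margin.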